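`O=c1o[cH:4][cH:9][cH:8][c:7]1C(F)(F)F.Br[C:1]#[CH:2]>>O=C1O[C@@H:4]2[CH:9]=[CH:8][C@@:7]1(C(F)(F)F)[CH:2]=[C:1]2Br`

`C[Si](C)(C)[c:7]1c(=O)o[cH:4][cH:9][cH:8]1.Br[C:1]#[CH:2]>>C[Si](C)(C)[C@@:7]12C(=O)O[C@@H:4]([CH:9]=[CH:8]1)[C:1](Br)=[CH:2]2`

The two reactions shown share their class: either one, taken from left to right as drawn, is a Diels-Alder reaction of a 2-pyrone with an alkyne.

The alkyne is common to the trifluoromethyl member and the trimethylsilyl member: it carries bromine on C1 and hydrogen on C2. On the left-hand side of each reaction, this alkyne stands beside a six-membered ring of one oxygen and five carbon atoms, with a carbonyl group at the ring carbon next to that oxygen. C4 is bonded to the ring oxygen, and the ring continues through C9 and C8 to C7, which is bonded to the carbonyl carbon. The right-hand side of each reaction is one bridged bicyclic molecule. It has two bonds that the left-hand side lacks: C7-C2 forms and C4-C1 forms. No connection between atoms is gone. C8-C9 rises to a double bond, C7-C8 drops to a single bond, and C9-C4 drops to a single bond. C2-C1 is a triple bond on the left-hand side and a double bond on the right-hand side. The one group changed is the substituent on C7: a trifluoromethyl group in the trifluoromethyl member and a trimethylsilyl group in the trimethylsilyl member. On both sides of each reaction it sits directly on C7, an atom whose bonds change.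

For both members the reaction energy is taken between the separate, relaxed molecules of the two sides, right-hand side less left-hand side; structures are not part of the comparison: reactants and products are those optimised at B3LYP-D3(BJ)/def2-SVP for both levels; lower means further towards the negative; at 1.0 kcal/mol or less apart, two reaction energies are too close to call; neither the kind of energy nor the medium changes: each number is an electronic reaction energy in the gas phase.

At B3LYP-D3(BJ)/def2-SVP the reaction energy of the trifluoromethyl member is -42.7 kcal/mol and that of the trimethylsilyl member -39.8 kcal/mol: the trifluoromethyl member is lower in reaction energy by 2.9 kcal/mol.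

The reaction energies at B3LYP-D3(BJ)/def2-TZVP are -36.2 kcal/mol (the trifluoromethyl member) and -33.7 kcal/mol (the trimethylsilyl member): a difference of 2.5 kcal/mol, and the trifluoromethyl member lies lower.

Run the trimethylsilyl member's reaction forwards and the trifluoromethyl member's backwards, on paper: the energy of that exchange is the trimethylsilyl member's reaction energy less the trifluoromethyl member's.

Putting B3LYP-D3(BJ)/def2-TZVP in place of B3LYP-D3(BJ)/def2-SVP shifts the trifluoromethyl member's reaction energy by +6.5 kcal/mol and the trimethylsilyl member's by +6.1 kcal/mol; that takes the difference from +2.9 kcal/mol to +2.5 kcal/mol: a change of 0.4 kcal/mol.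

From 320 reactions of this class 550 pairs were formed and counted: 0.6 kcal/mol is the median size of a difference's change, 7.0 kcal/mol that of a reaction energy's shift; in eight pairs out of ten the change is 1.0 kcal/mol or less; 430 pairs can be ranked at B3LYP-D3(BJ)/def2-SVP, and at B3LYP-D3(BJ)/def2-TZVP the ranking is unchanged in 391, reversed in none and lost, as too close, in 39; the pairs counted for the class include this pair.

For one more pair from the class, take the difference at B3LYP-D3(BJ)/def2-TZVP to be its value at B3LYP-D3(BJ)/def2-SVP: within 1.0 kcal/mol of that value eight times out of ten; in 391 of the 430 ranked pairs the lower member stays the same; for a single reaction energy the median shift is 7.0 kcal/mol: at least twice a difference's 0.6 kcal/mol; the accuracy of either level is not what these counts test.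

In this pair the difference changes by 0.4 kcal/mol, within the rule's 1.0 kcal/mol; at B3LYP-D3(BJ)/def2-SVP as at B3LYP-D3(BJ)/def2-TZVP, the lower reaction energy belongs to the trifluoromethyl member.

How often such an estimate holds was counted on some computed cases of the class; for further cases it may hold less often.

B3LYP-D3(BJ)/def2-TZVP puts the reaction energies too high: on the same geometries ωB97M-V/def2-TZVP gives -45.0 kcal/mol for the trifluoromethyl member and -42.0 kcal/mol for the trimethylsilyl member.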